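Two molecules and one drawn step are all there is at the start: `CCOc1cc[n:9]cc1.C=CC[CH2:7][Cl:6]>>C=CC[CH2:7][n+:9]1ccc(OCC)cc1.[Cl-:6]`. The forecaster thought first of the price of building an ion pair out of two neutral molecules. The step drawn here, read from left to right, is a Menshutkin-type alkylation of an azine at nitrogen by an alkyl halide. Partner A is `CCOc1cc[n:9]cc1`, which bears N9, and partner B is `C=CC[CH2:7][Cl:6]`, which bears Cl6 and C7.

What can be read from the drawing alone? The ethoxy group of partner A stands on the ring carbon opposite N9. In partner B, Cl6 sits on C7, and one methylene group separates C7 from the carbon-carbon double bond. The drawing demands two changes: N9-C7 forms and C7-Cl6 breaks.

What would somebody make of that with no calculation at hand? The forecaster reasoned that the oxygen of the ethoxy group would push electron density onto N9. That push should ease the attack. C7 was thought to be an unactivated primary carbon that would give the departing chloride no electronic help. Chloride was thought to be an adequate leaving group and no more. The forecaster concluded that the price of the ion pair would still set the height of the climb. The forecaster argued that the ion pair would lie above the neutral molecules in electronic energy. It reasoned that this would shift the saddle point toward the products and make it late. The forecaster expected the C7-Cl6 bond to be stretched there, and it pictured the N9-C7 contact as still long.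

Each of those claims needs its own number, and each number needs a real saddle point to belong to. Is there one? The optimised structure has a single imaginary frequency of 435i cm-1.

The bond that must break comes next: how long is it on the way? The calculation has a C7-Cl6 distance of 1.84 Å at the reactant end of the path and a C7-Cl6 distance of 2.31 Å at the transition state. The forecast of 2.42 Å for C7-Cl6 is 0.11 Å longer than the calculated value and counts as a hit.

And the bond that must form? The path ends with an N9-C7 distance of 1.48 Å at the product end of the path, and the saddle point has an N9-C7 distance of 2.25 Å at the transition state. The forecast of 2.08 Å for N9-C7 is 0.17 Å shorter than the calculated value.

What line do the three reacting atoms make? The geometry has an angle N9-C7-Cl6 of 164° at the transition state.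

Energies cannot be weighed before their terms are fixed: energies are given in electronic energy at M06-2X/def2-TZVP//B3LYP-D3(BJ)/ma-def2-SVP (with p functions on hydrogen) in a conductor-like polarizable continuum model of acetonitrile, unless something else is named, and a barrier is counted from the separated molecules; the geometries were optimised in that medium too.

How do the two ends of the step compare? The calculation arrives at a -16.1 kcal/mol reaction energy in electronic energy between the separate, relaxed molecules of the two sides at M06-2X/def2-TZVP//B3LYP-D3(BJ)/ma-def2-SVP (with p functions on hydrogen) in a conductor-like polarizable continuum model of acetonitrile. At this level, with the ions counted separately, the forecast that the ion pair would lie above the neutral molecules does not hold.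

How high is the pass between them? The step has a barrier in electronic energy above the separated molecules at M06-2X/def2-TZVP//B3LYP-D3(BJ)/ma-def2-SVP (with p functions on hydrogen) in a conductor-like polarizable continuum model of acetonitrile that comes to 21.3 kcal/mol. The blind forecast of 27.0 kcal/mol for the barrier in electronic energy above the separated molecules at M06-2X/def2-TZVP//B3LYP-D3(BJ)/ma-def2-SVP (with p functions on hydrogen) in a conductor-like polarizable continuum model of acetonitrile lies 5.7 kcal/mol over the calculated value.

Which orbital pair stands closest across the two partners? Here the computed frontier levels say that the gap from the HOMO of partner A to the LUMO of partner B at B3LYP-D3(BJ)/ma-def2-SVP (with p functions on hydrogen), 6.8 eV, is larger than the gap from the HOMO of partner B to the LUMO of partner A at B3LYP-D3(BJ)/ma-def2-SVP (with p functions on hydrogen), 6.5 eV.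

Where does the charge actually go, atom by atom? One definition must come before any answer: bond orders are Wiberg bond orders in the IAO basis and charges are IAO charges, at B3LYP-D3(BJ)/ma-def2-SVP (with p functions on hydrogen). The nucleophilic centre goes from N9 with a charge of -0.36 e at the reactant end of the path to N9 with a charge of -0.24 e at the transition state. The carbon in the middle goes from C7 with a charge of -0.19 e at the reactant end of the path to C7 with a charge of -0.06 e at the transition state. The departing atom goes from Cl6 with a charge of -0.19 e at the reactant end of the path to Cl6 with a charge of -0.62 e at the transition state. Counted by molecule, partner A has given up 0.21 e of charge at the transition state, and partner B has taken up 0.21 e of charge at the transition state.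

That leaves the last question: how far have the two bonds come at the saddle point? The computed structure has an N9-C7 bond order of 0.27 at the transition state and a C7-Cl6 bond order of 0.50. N9-C7 has made 28% of its change in bond order, and C7-Cl6 has made 48% of its change in bond order. At the transition state, N9-C7 is less advanced than C7-Cl6. The imaginary mode can be asked as well: N9-C7 makes up 46% of the stretching of the two forming and breaking bonds in the imaginary mode, and C7-Cl6 makes up 54% of the stretching of the two forming and breaking bonds in the imaginary mode. Along the path the bonds change in one stage, and along the path N9-C7 lags behind C7-Cl6. On average the two forming and breaking bonds stand at 38% of their change in bond order at the transition state. The blind forecast that the transition state would be late does not hold: the saddle point is early.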